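`C[CH2:5][C@@:2](C)(N)[CH2:3][O:4]O`

An amino group and a methyl group sit on the stereocentre C2 in the reaction as drawn, `C[CH2:5][C@@:2](C)(N)[CH2:3][O:4]O>>C[CH2:5][CH2:3][C@@:2](C)(N)[O:4]O`.

In this step, as in every member of its class, a carbon-carbon bond forms, a carbon-oxygen bond forms, a carbon-carbon bond breaks and a carbon-oxygen bond breaks; the members are steps that start from one molecule, all from two public data sets and recomputed here. Membership goes by the changing bonds and by which of them share an atom, not by what else the molecule bears; the largest member has 10 non-hydrogen atoms.

The reactant is an open-chain hydroperoxide, neutral and with no ring. Besides the amino and methyl groups, C2 holds two carbons. One is C5, the methylene carbon of an ethyl group, which bears two hydrogens and the terminal methyl group. The other is C3, a methylene carbon that bears two hydrogens and O4. O4 carries no hydrogen; its partners are C3 and the terminal hydroxyl oxygen, and this oxygen-oxygen link gives the chain its hydroperoxide end. C2 and C3 are neighbours in the chain, and the four bonds that change all lie among C2, C3, C5 and O4. C2-C5 breaks, which takes the ethyl group off the stereocentre. C3-O4 breaks, which takes the hydroperoxide oxygen off the methylene carbon. C3-C5 forms and C2-O4 forms. At the saddle point the reacting atoms C2, C5, C3 and O4 form a ring of four atoms. The product `C[CH2:5][CH2:3][C@@:2](C)(N)[O:4]O` has a new propyl chain on C2, running through C3 and C5, and C2 now bears O4 as well as the amino and methyl groups.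

On geometries from B3LYP-D3(BJ)/def2-SVP throughout: electronic energies in the gas phase, with barriers from the minimum at the reactant end of the path.

-0.1 kcal/mol: by so much this step's barrier moves from B3LYP/def2-SVP, 78.6 kcal/mol, to B3LYP-D3(BJ)/def2-SVP, 78.5 kcal/mol. The class's own record, 95 steps computed alike: a median move of -0.6 kcal/mol, eight of ten from -1.2 kcal/mol to 0.0 kcal/mol: this step lies inside that span. What carries over to a next step computed alike is the barrier at B3LYP/def2-SVP plus the class's median, with an allowance of 0.6 kcal/mol, as an estimate of the barrier at B3LYP-D3(BJ)/def2-SVP: of the steps counted, eight of ten or more bear that out. On this step itself the barrier at B3LYP/def2-SVP lies 0.1 kcal/mol from the one at B3LYP-D3(BJ)/def2-SVP; the median added brings it to 78.0 kcal/mol, 0.5 kcal/mol away: within the allowance; for this one step adding the median widens the miss. This step is itself among the 95 steps counted.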